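Labels as in `CC[C:9](C)=[C:1]=O.CC(C)C=[C:7]=[O:5]>>CC[C@@:9]1(C)[C:1](=O)[O:5]/[C:7]1=C\C(C)C`, the bonds to make are C9-C7 and C1-O5. As drawn, from left to right, this step is a [2+2] cycloaddition of two ketenes to a 4-alkylidene beta-lactone (the diketene type). C9-C1 drops to a single bond, and C7-O5 drops to a single bond. Each of those two atom pairs stays bonded in the drawn product, and nothing breaks outright.

One molecule, `CC[C:9](C)=[C:1]=O`, is a ketene whose C9 carries an ethyl group and a methyl group and is double-bonded to C1. C1 also carries a doubly bonded oxygen with no label, and that oxygen is absent from the list of changing bonds. The other molecule, `CC(C)C=[C:7]=[O:5]`, is a ketene as well: C7 is double-bonded to O5 on one side and to an unlabelled carbon on the other, and that carbon carries one hydrogen and an isopropyl group.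

Each new bond joins an atom of one ketene to an atom of the other. C9-C7 joins the carbon bearing ethyl and methyl to the oxygen-bearing carbon of the isopropyl ketene. C1-O5 joins the oxygen-bearing carbon of the ethyl-methyl ketene to the oxygen of the isopropyl ketene. The two ketenes use different parts: the ethyl-methyl ketene reacts across its carbon-carbon double bond, the isopropyl ketene across its carbon-oxygen double bond. The carbon-carbon double bond of the isopropyl ketene stays in place.

New in the product, `CC[C@@:9]1(C)[C:1](=O)[O:5]/[C:7]1=C\C(C)C`, is a ring of four atoms: C9, C1, O5 and C7. C9 now bears ethyl, methyl, C1 and C7, and it is a stereocentre as drawn. C1 is a ring carbonyl carbon, O5 is the ring oxygen, and C7 bears an exocyclic double bond to the carbon with the isopropyl group.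

Counted from the separated molecules; in this class two molecules meet at the saddle point; all at B3LYP-D3(BJ)/def2-SVP, geometries and harmonic frequencies too, as ideal gases at 298.15 K and 1 atm each. From electronic to Gibbs free energy a barrier adds three changes: zero-point energy, thermal enthalpy, and entropy times minus the temperature. In electronic energy 15.1 kcal/mol, in free energy 29.4 kcal/mol: this reaction's correction comes to +14.3 kcal/mol. Two molecules become one unit at the saddle point, so free motion turns into vibration: the entropy term alone comes to +13.7 kcal/mol. In the 272 reactions counted for this class the median correction is +14.0 kcal/mol, four in five from +13.1 kcal/mol to +14.9 kcal/mol; here it lies inside that range. What to try on a further reaction of the class: add 14.0 kcal/mol, allow a margin of 0.9 kcal/mol; at least four cases in five stayed inside that. For this reaction the sum is 29.1 kcal/mol, the computed barrier 29.4 kcal/mol: a gap of 0.3 kcal/mol, inside the margin.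

How often such an estimate holds was counted on some computed cases of the class; for further cases it may hold less often.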